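In `O=[C:2](O)[N:7](O)[C:6](O)=[O:3]>>O=[C:2](O)[O:3]/[C:6](O)=[N:7]/O` the bond to be made is C2-O3 and the bond to be broken is N7-C2. The steps of one class all share one pattern of changing bonds between the same elements; in this step a carbon-oxygen bond forms, a carbon-nitrogen bond breaks, a carbon-nitrogen single bond becomes a double bond and a carbon-oxygen double bond becomes a single bond; the members are steps that start from one molecule, taken from two public data sets and computed anew. In the steps of one class the same bonds change and the same ones share an atom; the members have at most 10 non-hydrogen atoms. The reactant is one neutral molecule with no ring, built around the nitrogen N7, which carries three substituents: a hydroxyl group and the two carbons C2 and C6. Each of these carbons is the centre of a carboxylic acid group attached to N7 through carbon. C2 bears a doubly bonded oxygen and a hydroxyl group besides its bond to N7. C6 bears a hydroxyl group as well, and its doubly bonded oxygen is the labelled atom O3. The oxygen that forms the new bond and the carbon that receives it therefore sit in different acid groups on the same nitrogen. At the saddle point the reacting atoms C2, O3, C6 and N7 form a ring of four atoms. In the same step, N7-C6 rises to a double bond and C6-O3 drops to a single bond. The product is again one neutral molecule with no ring. New in it are the oxygen link through O3, which joins C2 to C6, and the double bond from C6 to N7, which now bears one hydroxyl group and no other substituent. On geometries from B3LYP-D3(BJ)/def2-SVP throughout: electronic energies in the gas phase, with barriers from the minimum at the reactant end of the path. From B3LYP-D3(BJ)/def2-SVP to ωB97M-V/def2-TZVP this step's barrier goes from 46.1 kcal/mol to 43.6 kcal/mol: by -2.5 kcal/mol. The 122 steps of its class computed alike show -1.3 kcal/mol in the median for that change, eight of ten between -2.6 kcal/mol and +2.0 kcal/mol: this step lies inside that span. A median move of -1.3 kcal/mol is less than the scatter around it: the allowance counts for more than the median; the barrier at ωB97M-V/def2-TZVP of a next step computed alike is estimated by its barrier at B3LYP-D3(BJ)/def2-SVP with the class's median added, give or take 3.3 kcal/mol: the sum lay that near in eight of ten or more of the steps counted. 2.5 kcal/mol is this step's miss with nothing added, 1.2 kcal/mol its miss with the median added (46.1 kcal/mol gives 44.8 kcal/mol, against 43.6 kcal/mol at ωB97M-V/def2-TZVP); the second is within the allowance. The 122 steps counted include this step.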